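Which bonds change in this step, and what sits at each reacting atom? Start with the groups as drawn in `CO[C:8]1=[CH:2][C@@H:4](c2cccnc2)[C:3]1=O>>CO[C:8](/[CH:2]=[CH:4]/c1cccnc1)=[C:3]=O`: a methoxy group stands on C8, a carbonyl oxygen on C3, and on C4 a hydrogen and a pyridine ring, joined through a carbon one atom removed from the ring nitrogen. The step drawn here, read from left to right, is an electrocyclic ring opening of a cyclobutenone to a vinylketene.

On the left stands a four-membered ring of the carbons C8, C2, C4 and C3: the cyclobutenone, with its ring double bond between C8 and C2 and its ketone carbon at C3. On the right stands the vinylketene, an open chain with the pyridine ring at one end and the ketene oxygen at the other. C3-C4 breaks. No pair of atoms that stood apart on the left is joined on the right. C3-C8 rises to a double bond, and C3 then carries two double bonds, one to C8 and one to its oxygen. C2-C4 rises to a double bond. C8-C2 drops to a single bond. The stereocentre at C4 is gone on the right, where C4 is an alkene carbon. Across C2-C4 the drawing places C8 and the pyridine ring trans to each other.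

Each reaction energy is the difference between the minima at the two ends of the path: what the product side has, less what the reactant side has; the level is B3LYP-D3(BJ)/def2-SVP in the gas phase, for geometries and harmonic frequencies too; the class is one in which one molecule becomes another. For this step the calculation gives a reaction energy of 6.7 kcal/mol in electronic energy and of 5.7 kcal/mol with zero-point energy: its correction is -1.0 kcal/mol. Zero-point energy is what vibrations hold even at absolute zero; the number of molecules stays the same, so no free motion is traded for vibration: the correction comes from vibrations that have grown stiffer or softer. Over all 550 computed steps in which one molecule becomes another, whatever their class, none larger than 23 non-hydrogen atoms, the correction has a median of +0.3 kcal/mol, and four in five lie between -1.0 kcal/mol and +2.1 kcal/mol; for any such step of a class not counted here the electronic reaction energy stands as the estimate; margin 1.8 kcal/mol. In this class by itself 127 steps are counted: a median correction of -0.9 kcal/mol, with four in five from -1.3 kcal/mol to -0.5 kcal/mol; this step's own correction lies inside that range. To estimate the reaction energy with zero-point energy of a further step of this class, take 0.9 kcal/mol off its electronic reaction energy and allow 0.4 kcal/mol (how far that range reaches from its median); such a margin covers the correction alone and says nothing of how accurate either reaction energy is. On this step the coarser rule adds nothing: 6.7 kcal/mol against 5.7 kcal/mol computed, 1.0 kcal/mol apart, inside the coarser rule's margin of 1.8 kcal/mol. With the class known, 6.7 kcal/mol less 0.9 kcal/mol comes to 5.8 kcal/mol, which leaves 0.1 kcal/mol to the computed 5.7 kcal/mol, inside the class's margin of 0.4 kcal/mol; the nearer estimate is the class's.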